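I start with the bonds that change in `N#C[C:1]1(C#N)[CH2:7][N:6]1c1ccccc1Cl>>N#C[C-:1](C#N)[N+:6](c1ccccc1Cl)=[CH2:7]`. C1-C7 breaks. N6-C7 rises to a double bond. As drawn, no new bond forms between atoms that were apart.

I check the left side. C1, C7 and N6 make a ring of three atoms. C1 carries two cyano groups, C7 is a methylene carbon, and N6 carries the chlorinated phenyl ring. Now the right side. The ring is gone. C1 and C7 each hang on N6, and C7 is a methylene end. The drawing puts a positive formal charge on N6 and a negative one on C1. The step drawn here, read from left to right, is a ring opening of an aziridine to an azomethine ylide.

The saddle point and the minima on both sides were optimised at B3LYP-D3(BJ)/def2-SVP. Every other level here is a single point on those structures. I have three questions. How high is the saddle point? How far does that number differ from level to level? What does the open form cost against the ring?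

What follows is electronic energy at B3LYP-D3(BJ)/def2-SVP in the gas phase wherever nothing else is named, with each barrier counted from the reactant at its lowest located minimum. I take the geometry's own level, and the calculation gives a 26.4 kcal/mol barrier in electronic energy above the reactant at its lowest located minimum at B3LYP-D3(BJ)/def2-SVP in the gas phase. The next single point yields a 26.6 kcal/mol barrier in electronic energy above the reactant at its lowest located minimum at B3LYP/6-31G(d)//B3LYP-D3(BJ)/def2-SVP in the gas phase. The remaining single point returns a 32.2 kcal/mol barrier in electronic energy above the reactant at its lowest located minimum at ωB97X-D/def2-SVP//B3LYP-D3(BJ)/def2-SVP in the gas phase.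

Now I turn to the two ends of the step. For ring and open form, I get a reaction energy of 0.3 kcal/mol in electronic energy between the separate, relaxed molecules of the two sides at B3LYP-D3(BJ)/def2-SVP in the gas phase. The next single point puts in a reaction energy of 2.4 kcal/mol in electronic energy between the separate, relaxed molecules of the two sides at B3LYP/6-31G(d)//B3LYP-D3(BJ)/def2-SVP in the gas phase. The last one comes out with a reaction energy of 7.1 kcal/mol in electronic energy between the separate, relaxed molecules of the two sides at ωB97X-D/def2-SVP//B3LYP-D3(BJ)/def2-SVP in the gas phase.

I go back to the barrier and take the shifts in the same order. In electronic energy in the gas phase, the change from B3LYP-D3(BJ)/def2-SVP to B3LYP/6-31G(d)//B3LYP-D3(BJ)/def2-SVP moves the barrier, counted from the reactant at its lowest located minimum, by 0.2 kcal/mol, which counts as about the same. In electronic energy in the gas phase, the change from B3LYP-D3(BJ)/def2-SVP to ωB97X-D/def2-SVP//B3LYP-D3(BJ)/def2-SVP raises the barrier, counted from the reactant at its lowest located minimum, by 5.7 kcal/mol.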